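What do the drawn structures alone tell? In `[CH2:1]=[N+:3]=[N-:5]` the carbon end C1 is a plain methylene group, and the far end N5 carries the formal negative charge, with the positively charged N3 between them. In `C[C:4]([N+](=O)[O-])=[CH2:7]` the alkene carbon C7 bears only hydrogens, while C4 bears a methyl group and a nitro group. The product `C[C@@:4]1([N+](=O)[O-])[N:5]=[N:3][CH2:1][CH2:7]1` is a five-membered ring. C1-C7 forms and N5-C4 forms, so the substituted carbon ends up bonded to nitrogen. C7-C4 and C1-N3 each drop to a single bond.

How high should the climb be? The forecaster reasoned that the diazo carbon would act as the nucleophilic end and that C7 would be the electrophilic site of the nitroalkene. It reasoned that the nitro group should pull down the empty orbital of the alkene and so ease the addition. The methyl group on C4 was expected to offset a part of that help. For the reaction energy, the forecaster argued that two pi bonds would be traded for two sigma bonds, so the product should lie well below the reactants. It thought that the quaternary centre would take back some of that release.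

Before any number, what does the number refer to? The convention is this: unless something else is named, an energy here is an electronic energy at ωB97M-V/def2-TZVP on geometries from B3LYP-D3(BJ)/def2-SVP in the gas phase, and a barrier is counted from the separated molecules. For this saddle point the calculation gives a 9.4 kcal/mol barrier in electronic energy above the separated molecules at ωB97M-V/def2-TZVP//B3LYP-D3(BJ)/def2-SVP in the gas phase. On the barrier, the blind forecast of 11.0 kcal/mol for the barrier in electronic energy above the separated molecules at ωB97M-V/def2-TZVP//B3LYP-D3(BJ)/def2-SVP in the gas phase lies 1.6 kcal/mol over the calculated value and counts as a hit. The other side of the step shows a reaction energy in electronic energy between the separate, relaxed molecules of the two sides at ωB97M-V/def2-TZVP//B3LYP-D3(BJ)/def2-SVP in the gas phase that comes to -39.2 kcal/mol. The blind forecast of -38.0 kcal/mol for the reaction energy in electronic energy between the separate, relaxed molecules of the two sides at ωB97M-V/def2-TZVP//B3LYP-D3(BJ)/def2-SVP in the gas phase lies 1.2 kcal/mol over the calculated value and counts as a hit.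

Which kind of energy is meant, though? The same saddle point can be quoted in several kinds. With vibrations in their ground state counted in, one finds an 11.4 kcal/mol barrier in electronic energy with zero-point energy above the separated molecules at ωB97M-V/def2-TZVP//B3LYP-D3(BJ)/def2-SVP in the gas phase. Thermal terms lead to a 10.5 kcal/mol barrier in enthalpy above the separated molecules at ωB97M-V/def2-TZVP//B3LYP-D3(BJ)/def2-SVP in the gas phase. The free energy of activation is the difference in free energy between the transition state and the chosen starting point, the quantity that enters a rate expression. Here it appears as a 23.1 kcal/mol barrier in free energy (low modes after Grimme, 1 atm) above the separated molecules at ωB97M-V/def2-TZVP//B3LYP-D3(BJ)/def2-SVP in the gas phase. What does the standard state do? Changing it leaves a 21.2 kcal/mol barrier in free energy (low modes after Grimme, 1 M) above the separated molecules at ωB97M-V/def2-TZVP//B3LYP-D3(BJ)/def2-SVP in the gas phase.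

And from where is the count taken? The two partners can form a complex on their way to the saddle point, and that complex is a second possible zero. From there the computed value is a 13.5 kcal/mol barrier in electronic energy above the complex of the two partners at ωB97M-V/def2-TZVP//B3LYP-D3(BJ)/def2-SVP in the gas phase.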